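Look first at the groups on and beside the reacting atoms: `Br[C:4]([CH:9]=[CH2:2])=[CH2:8].Fc1ccc(C[CH:6]=[O:3])cc1>>Fc1ccc(C[C@H:6]2[CH2:2][CH:9]=[C:4](Br)[CH2:8][O:3]2)cc1`. The aldehyde `[O:3]=[CH:6]Cc1ccc(F)cc1` offers its carbonyl carbon C6 and its carbonyl oxygen O3, and a methylene link ties C6 to a fluorinated phenyl ring. The diene `[CH2:2]=[CH:9][C:4](=[CH2:8])Br` carries bromine on C4, and the diene of the fluoro member, `C=CC(=C)F`, carries fluorine on that same atom. Nothing else differs between the two members.

Which bonds change? Two bonds form: C2-C6 joins one end of the diene to the carbonyl carbon, and C8-O3 joins the other end to the carbonyl oxygen. C9-C4 rises to a double bond, while C2-C9, C4-C8 and C6-O3 each drop to a single bond. The product `Fc1ccc(C[C@H:6]2[CH2:2][CH:9]=[C:4](Br)[CH2:8][O:3]2)cc1` has a ring of six atoms, with the halogen still on C4. C4 belongs to neither forming bond. It is bonded directly to C8, one of the atoms that gains a bond, and the change therefore stands next to a reacting atom.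

What should a halogen in that position do to the barrier? The forecaster reasoned that the inductive pull of fluorine would lower the donor orbital of the diene. In the forecaster's view this would make the fluoro diene a poorer nucleophile toward the carbonyl carbon. The forecaster thought bromine would withdraw much less and that its polarizable electron cloud would add some stabilisation. The forecaster expected the bromo member to have the lower barrier, and it guessed a size for the gap.

Energies are given in electronic energy at ωB97M-V/def2-TZVP//B3LYP-D3(BJ)/def2-SVP in the gas phase and a barrier is counted from the separated molecules, unless something else is named. The blind forecast that the bromo member would have the lower barrier holds: the barrier in electronic energy above the separated molecules at ωB97M-V/def2-TZVP//B3LYP-D3(BJ)/def2-SVP in the gas phase for the fluoro member, 27.6 kcal/mol, is higher than that for the bromo member, 25.0 kcal/mol. On the size of the gap, the blind forecast of 1.2 kcal/mol for the gap by which the bromo member would lie below the other, both barriers taken in electronic energy above the separated molecules at ωB97M-V/def2-TZVP//B3LYP-D3(BJ)/def2-SVP in the gas phase, came out 1.4 kcal/mol too small, which counts as a hit.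

Going from the bromo member to the fluoro member, the barrier in electronic energy above the separated molecules at ωB97M-V/def2-TZVP//B3LYP-D3(BJ)/def2-SVP in the gas phase of the fluoro member lies 2.6 kcal/mol above that of the bromo member.

What do the two saddle points look like? The halogen stands on C4, bonded to C8. The bond to ask about next is C8-O3, and then its partner C2-C6. The optimised structures have C2-C6 at 2.04 Å and C8-O3 at 2.03 Å at the transition state of the bromo member, beside C2-C6 at 2.01 Å and C8-O3 at 2.06 Å at the transition state of the fluoro member.

How far have the forming bonds come, and how evenly? Here by bond order is meant the Wiberg bond order in the IAO basis, at B3LYP-D3(BJ)/def2-SVP. The two members are about the same in the C8-O3 distance, the mean share of their change in bond order that the two forming bonds have made and the synchronicity, all at the transition state. As for the place of each saddle point along its path, the transition state is central in both members.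

Where does the step end? The reaction energy in electronic energy between the separate, relaxed molecules of the two sides at ωB97M-V/def2-TZVP//B3LYP-D3(BJ)/def2-SVP in the gas phase for the fluoro member, -27.1 kcal/mol, is higher than that for the bromo member, -29.6 kcal/mol.

A second pair of barriers comes from the method that produced the geometries, and there the barrier in electronic energy above the separated molecules at B3LYP-D3(BJ)/def2-SVP in the gas phase for the bromo member, 17.8 kcal/mol, is lower than that for the fluoro member, 20.1 kcal/mol.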